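`COc1ccc([C:1]2=[CH:2][C@@H:8]3[O:6][C:9](=O)[C@@:5]2(F)[CH:10]=[CH:7]3)cc1`

Notes to self on one position: the group on C1. Four groups are tried there: 4-methoxyphenyl, 4-(trifluoromethyl)phenyl, 4-nitrophenyl and trimethylsilyl. The 4-methoxyphenyl case, with its labels, is `COc1ccc([C:1]2=[CH:2][C@@H:8]3[O:6][C:9](=O)[C@@:5]2(F)[CH:10]=[CH:7]3)cc1>>O=[C:9]=[O:6].COc1ccc(-[c:1]2[c:5](F)[cH:10][cH:7][cH:8][cH:2]2)cc1`.

All four share this skeleton. C5 and C8 are the bridgeheads of a bicycle with three two-atom bridges: C1 and C2, C10 and C7, and the lactone link of C9 and O6. Every ring of the bicycle, as drawn, has six atoms, and C5 carries the fluorine. Two bonds break, C5-C9 and C8-O6. C9 and O6 leave as carbon dioxide, and the six carbons left behind make up a fluorinated benzene ring.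

The other three starting materials are `O=[C:9]1[O:6][C@@H:8]2[CH:7]=[CH:10][C@@:5]1(F)[C:1](c1ccc(C(F)(F)F)cc1)=[CH:2]2`, `O=[C:9]1[O:6][C@H:8]2[CH:7]=[CH:10][C@:5]1(F)[C:1](c1ccc([N+](=O)[O-])cc1)=[CH:2]2` and `C[Si](C)(C)[C:1]1=[CH:2][C@H:8]2[CH:7]=[CH:10][C@:5]1(F)[C:9](=O)[O:6]2`. Only the group on C1 differs. C1 is bonded directly to C5, the carbon that gives up C9. On its other side, C2 links C1 to C8, the carbon that gives up O6. Grouping by the atom attached to C1, three members put a benzene ring carbon there, and they differ only at the far end of that ring: methoxy, trifluoromethyl or nitro. The trimethylsilyl member puts silicon there.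

How high is the barrier to losing carbon dioxide, and how much does it move with the group? The level is ωB97M-V/def2-TZVP//B3LYP-D3(BJ)/def2-SVP in the gas phase and the energies are given in electronic energy, unless something else is named; a barrier is counted from the reactant at its lowest located minimum. Taking one pair, the barrier in electronic energy above the reactant at its lowest located minimum at ωB97M-V/def2-TZVP//B3LYP-D3(BJ)/def2-SVP in the gas phase for the 4-methoxyphenyl member, 16.9 kcal/mol, and that for the 4-(trifluoromethyl)phenyl member, 17.3 kcal/mol, are about the same. Then the other pair: the barrier in electronic energy above the reactant at its lowest located minimum at ωB97M-V/def2-TZVP//B3LYP-D3(BJ)/def2-SVP in the gas phase for the 4-nitrophenyl member, 18.9 kcal/mol, and that for the trimethylsilyl member, 18.3 kcal/mol, are about the same. Over all four, the calculation finds a range of 2.0 kcal/mol between the lowest and the highest value of the barrier in electronic energy above the reactant at its lowest located minimum at ωB97M-V/def2-TZVP//B3LYP-D3(BJ)/def2-SVP in the gas phase in the series.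

Next quantity: how much energy does the whole reaction release in each member? In rising order of the reaction energy in electronic energy between the separate, relaxed molecules of the two sides at ωB97M-V/def2-TZVP//B3LYP-D3(BJ)/def2-SVP in the gas phase: the 4-nitrophenyl member, -47.5 kcal/mol, and the 4-(trifluoromethyl)phenyl member, -47.2 kcal/mol, and the 4-methoxyphenyl member, -46.5 kcal/mol, about the same; the trimethylsilyl member, -45.1 kcal/mol.

Now the saddle point itself. How far have the two breaking bonds come? The bond orders are of Wiberg's kind, in the IAO basis, at B3LYP-D3(BJ)/def2-SVP. In the calculation, the transition state is early in all four members. Which of the two bonds has moved further? At the transition state of the 4-methoxyphenyl member, C8-O6 is further along than C5-C9. In that member, C8-O6 has made 48% of its change in bond order at the transition state of the 4-methoxyphenyl member, and C5-C9 has made 25% of its change in bond order. For the remaining three, look at the carbon-carbon bond: C5-C9 has made 27% of its change in bond order at the transition state of the 4-(trifluoromethyl)phenyl member, C5-C9 has made 29% of its change in bond order at the transition state of the 4-nitrophenyl member, and C5-C9 has made 29% of its change in bond order at the transition state of the trimethylsilyl member.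

One last question: how evenly do the bonds change across the saddle point? The optimised structures give a synchronicity of 0.68 at the transition state of the 4-methoxyphenyl member and a synchronicity of 0.72 at the transition state of the 4-(trifluoromethyl)phenyl member. Beside these stand a synchronicity of 0.76 at the transition state of the 4-nitrophenyl member and a synchronicity of 0.75 at the transition state of the trimethylsilyl member.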